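`COC[C:5](C(C)C)=[O+:9][BH3-:8]`

H8-C5 has to be made and B8-H8 has to be broken in `COC[C:5](C(C)C)=[O+:9][BH3-:8]>>COC[C@@H:5](C(C)C)[O:9][BH2:8]`. The step drawn here, read from left to right, is a hydride shift from boron to carbon in the Lewis adduct of a borane and a carbonyl compound.

Reactant, atom by atom. The carbonyl compound is a ketone: C5 carries a double bond to O9 and two carbon groups, an isopropyl group and a methoxymethyl group. The methoxymethyl group is a methylene joined to an ether oxygen that bears a methyl group. The isopropyl group reaches C5 through its methine carbon, which carries two methyl groups. C5 has no hydrogen of its own in the reactant. O9 is the link to boron: it is bonded to C5 and to B8, and it carries the formal positive charge. B8 carries the formal negative charge and has three hydrogens, H8 and two others. So the adduct is neutral overall, with its two formal charges on the neighbouring atoms O9 and B8. H8 is the one boron hydrogen that moves; the other two stay on B8 in this step. The ether oxygen and the isopropyl group carry no labels, and none of their bonds changes.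

In the product, H8-C5 is the new bond and C5-O9 drops to a single bond. C5 now bears the former H8, O9, the isopropyl group and the methoxymethyl group, and it is drawn as a stereocentre with one defined configuration. B8 has lost H8 and keeps two hydrogens, and both formal charges are gone. B8-O9 is drawn as a single bond on each side of the arrow.

Both barriers are electronic energies in the gas phase, counted from the reactant at its lowest located minimum, on geometries from B3LYP-D3(BJ)/def2-SVP. 14.2 kcal/mol at M06-2X/def2-TZVP, 14.6 kcal/mol at ωB97M-V/def2-TZVP: this step's barrier moves by +0.4 kcal/mol between the two. In its class, 120 steps computed alike, the same change comes to 0.0 kcal/mol in the median and to between -0.3 kcal/mol and +0.4 kcal/mol in eight of ten: this step lies at the upper edge of that span. Between M06-2X/def2-TZVP and ωB97M-V/def2-TZVP the class's median move is small, 0.0 kcal/mol: on a next step of this class computed alike it is the allowance that counts: 0.4 kcal/mol around the barrier at M06-2X/def2-TZVP with the median added, as in eight of ten or more of these steps. On this step itself 14.2 kcal/mol with the median added gives 14.2 kcal/mol, 0.4 kcal/mol from the 14.6 kcal/mol at ωB97M-V/def2-TZVP: within that allowance; with nothing added the two barriers lie 0.4 kcal/mol apart; this step is itself among the 120 steps counted.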